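`O=[S:7]1(=O)[CH2:6][CH:9]=[CH:2][C@H:1]1c1ccccc1Cl>>O=[S:7]=O.Clc1ccccc1/[CH:1]=[CH:2]\[CH:9]=[CH2:6]`

`O=[S:7]1(=O)[CH2:6][CH:9]=[CH:2][C@@H:1]1c1cccc(F)c1>>O=[S:7]=O.Fc1cccc(/[CH:1]=[CH:2]\[CH:9]=[CH2:6])c1`

Read from left to right, both reactions drawn here are of one class: each is a cheletropic loss of sulfur dioxide from a 3-sulfolene to a diene.

The 2-chlorophenyl member and the 3-fluorophenyl member share one core, a five-membered ring of four carbons and one sulfur with a carbon-carbon double bond in it. S7 carries two oxygens and is bonded to the methylene carbon C6 and to C1, the ring carbon that bears an aryl group and a hydrogen. Between C6 and C1 stand C9 and C2, joined by the double bond. In both reactions C6-S7 and C1-S7 break, so S7 departs with its two oxygens, and no bond forms between atoms that were apart. In the carbon chain, C6-C9 rises to a double bond, C2-C1 rises to a double bond, and C9-C2 drops to a single bond. The products are sulfur dioxide and an open-chain diene running C1, C2, C9, C6, with the aryl ring on C1 and a methylene end at C6. One group differs: the aryl group on C1, an atom that loses a bond. In the 2-chlorophenyl member the chlorine stands on the ring carbon two bonds from C1; in the 3-fluorophenyl member the fluorine stands on the ring carbon three bonds from C1.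

Two barriers that lie 1.0 kcal/mol or less apart count as too close to call; the zero of both barriers is the reactant at its lowest located minimum; the kind of energy and the level stay the same throughout: electronic energy, at B3LYP-D3(BJ)/def2-SVP; each structure is the one optimised in the gas phase, with the solvent model added by a single-point calculation. The 2-chlorophenyl member's barrier stands at 18.1 kcal/mol and the 3-fluorophenyl member's at 19.2 kcal/mol in the gas phase: the two lie 1.1 kcal/mol apart, and the 2-chlorophenyl member has the lower barrier. The 2-chlorophenyl member comes to a barrier of 19.2 kcal/mol in a conductor-like polarizable continuum model of toluene, the 3-fluorophenyl member to one of 20.1 kcal/mol; at 0.9 kcal/mol apart the two are too close to call. The change from the gas phase to the conductor-like model of toluene moves the 2-chlorophenyl member's barrier by +1.1 kcal/mol and the 3-fluorophenyl member's by +0.9 kcal/mol: the gap (the 3-fluorophenyl member's barrier less the 2-chlorophenyl member's) goes from +1.1 kcal/mol to +0.9 kcal/mol and so moves by 0.2 kcal/mol. Taking the counted pairs of the class together, 397 pairs of 293 reactions, a gap moves by 0.4 kcal/mol in the median where a barrier moves by 0.6 kcal/mol (sizes alone), and by 0.8 kcal/mol or less in eight pairs of ten; counted over the 225 pairs whose gap is called in the gas phase: the same order in the conductor-like model of toluene in 197, the other order in none, too close to call in 28; the count takes in this pair too. If a further pair of this class is in question, the gap in the conductor-like model of toluene is usually found within 0.8 kcal/mol of the gap in the gas phase; a single barrier moves further, though by less than twice as much: 0.6 kcal/mol in the median against 0.4 kcal/mol; the 0.8 kcal/mol comes from the spread of the gaps' moves and says nothing of the error of the continuum model. With 0.2 kcal/mol, the move of this pair's gap lies within the allowance of 0.8 kcal/mol; the pair's order, called in the gas phase, comes too close to call in the conductor-like model of toluene.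

How often such an estimate holds was counted on some computed cases of the class; for further cases it may hold less often.

Outside that comparison, on the same geometries, the more reliable ωB97M-V/def2-TZVP gives gas-phase barriers of 33.3 kcal/mol for the 2-chlorophenyl member and 34.7 kcal/mol for the 3-fluorophenyl member.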